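Let us read the groups off the board, starting from the reaction as drawn: `[NH:7]=[CH2:8].CN(N)[C:5](O)([OH:1])[CH2:6]C>>CN(N)[C:5](O)=[O:1].C[CH2:6][CH2:8][NH2:7]`. On the left we have two molecules. One of them is built round C5, and we can go round that centre group by group. C5 carries a free hydroxyl group, the hydroxyl made of O1 and H1, a nitrogen that bears a methyl group and an amino group, and the methylene C6 of an ethyl group. The other molecule is the plain imine: N7 carries one hydrogen and a double bond to C8, and C8 is a methylene end.

Now we compare the two sides of the arrow. On the right, C5 has kept its nitrogen and both its oxygens, and the ethyl group has gone. C6 is now bonded to C8, and C8 is bonded to N7, which holds the former H1. So C8-C6 forms and N7-H1 forms, while C6-C5 breaks and H1-O1 breaks. C5-O1 rises to a double bond, and C8-N7 drops to a single bond. At the transition state the reacting atoms form a ring of six atoms. Walking round it from O1, we pass C5, C6, C8, N7 and H1, and H1 brings us back to O1.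

What would one expect from these structures alone? The forecaster reasoned that breaking a carbon-carbon single bond would be expensive. It expected a high barrier, since the ethyl group would have no conjugating substituent to stabilise the departing C6. The forecaster argued that N7 would be a good proton acceptor. It reasoned that the lone pairs on O1 would already push toward the nascent carbonyl. The forecaster expected the shift of H1 to run ahead of the loosening of C6-C5. The carbon-carbon breaking and forming should then come in a later phase, so the saddle should lie late along the path. The forecaster pictured one transition state on a profile in two stages. A distinct second phase should come on the descent, in which C6 would finally migrate.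

Before we put anything on the board beside these ideas, we need two conventions. Barriers are counted from the complex of the two partners; unless something else is named they are given in electronic energy, in the gas phase, at B3LYP-D3(BJ)/def2-SVP. Also, by bond order is meant the Wiberg bond order in the IAO basis.

Our first look goes to the two bonds that form and the two that break. In the calculation, 2% into the stretch of the path in which the bonds change, the electronic energy at B3LYP-D3(BJ)/def2-SVP in the gas phase stands at 23.5 kcal/mol above the complex of the two partners; C8-C6 is 2.64 Å long (bond order 0.02), N7-H1 is 1.58 Å long (0.20), C6-C5 is 1.67 Å long (0.91), H1-O1 is 1.00 Å long (0.68).

From here we walk up to the saddle. How high is it? The calculation arrives at a barrier in electronic energy above the complex of the two partners at B3LYP-D3(BJ)/def2-SVP in the gas phase that comes to 57.9 kcal/mol. Beside it we set a barrier in electronic energy above the complex of the two partners at ωB97M-V/def2-TZVP//B3LYP-D3(BJ)/def2-SVP in the gas phase that comes to 65.0 kcal/mol. As to the height, the blind forecast of 42.0 kcal/mol for the barrier in electronic energy above the complex of the two partners at B3LYP-D3(BJ)/def2-SVP in the gas phase lies 15.9 kcal/mol under the calculated value.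

Where on the path does the saddle stand? The transition state lies at 46% of the stretch of the path in which the bonds change. The blind forecast that the transition state would be late does not hold: judged by how far the bond changes have come, the transition state is central.

Let us turn to the sequence of events around the ring, taking the bonds in pairs. We begin with the two new bonds. Along the path C8-C6 lags behind N7-H1. The pair at H1 comes next. Along the path H1-O1 and N7-H1 change together. One more pair remains on the board, N7-H1 and C6-C5. The blind forecast that N7-H1 would change before C6-C5 along the path stays open: the calculation does not settle it.

Then we step back and take in the whole path. The forecast that the path would run in two stages does not hold: along the path the bonds change in one stage.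

We finish the walk at the close of the stretch, with the same four bonds in view. 100% into the stretch of the path in which the bonds change, the electronic energy at B3LYP-D3(BJ)/def2-SVP in the gas phase stands at 17.7 kcal/mol above the complex of the two partners; C8-C6 is 1.83 Å long (bond order 0.88), N7-H1 is 1.02 Å long (0.87), C6-C5 is 2.58 Å long (0.03), H1-O1 is 1.83 Å long (0.05). The point at 100% of that stretch is not the path's end: its energy stands 51.3 kcal/mol above the minimum at the product end of the path. The path as a whole has a reaction energy in electronic energy between the minima at the two ends of the path at B3LYP-D3(BJ)/def2-SVP in the gas phase that comes to -33.6 kcal/mol.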